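Note to self, start with what hangs on the reacting atoms, as drawn: `C=[CH:8][C:5](N)=O.N[NH:3]N>>N[CH:5]=O.C=[CH:8][N:3](N)N`. In this step, as in every member of its class, a carbon-hydrogen bond forms, a carbon-nitrogen bond forms, a carbon-carbon bond breaks and a hydrogen-nitrogen bond breaks; the members are steps that start from two molecules, all from a public data set and recomputed here. In the steps of one class the same bonds change and the same ones share an atom; the members have at most 10 non-hydrogen atoms.

One molecule is acrylamide, `C=[CH:8][C:5](N)=O`. C5 is its carbonyl carbon, and it carries the oxygen, an amino group and C8. C8 is the vinyl carbon next to it, with one hydrogen and a double bond to a terminal methylene. The partner is triazane, `N[NH:3]N`, a chain of three nitrogens joined by single bonds. N3 is the middle nitrogen, and it carries two amino groups and H3. Two bonds break and two form, all among these four atoms. C5-C8 breaks, which cuts the amide carbon away from the vinyl unit, and N3-H3 breaks too. H3-C5 forms and N3-C8 forms. At the saddle point the reacting atoms form a ring of four atoms: H3, C5, C8 and N3. New in the products: C5 now bears the former H3, in formamide, `NC=O`; C8 now bears N3, in `C=CN(N)N`, a triazane with a vinyl group on its middle nitrogen.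

Electronic energies in the gas phase, barriers from the separated molecules; both levels on geometries from B3LYP-D3(BJ)/def2-SVP. This step's barrier reads 69.7 kcal/mol at M06-2X/def2-TZVP and 70.0 kcal/mol at ωB97M-V/def2-TZVP, a move by +0.3 kcal/mol. In its class, 90 steps computed alike, the same change comes to +0.6 kcal/mol in the median and to between +0.1 kcal/mol and +1.1 kcal/mol in eight of ten: this step lies inside that span. For a next step computed alike expect the barrier at ωB97M-V/def2-TZVP within 0.5 kcal/mol of its barrier at M06-2X/def2-TZVP plus the class's median: in the class itself that held for eight of ten or more of the steps. Taken as it is, this step's barrier at M06-2X/def2-TZVP misses the one at ωB97M-V/def2-TZVP by 0.3 kcal/mol; once the median is added the distance is 0.3 kcal/mol (the sum: 70.3 kcal/mol): within the allowance. This step is itself among the 90 steps counted.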